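Look at this step with me: `COC(=O)[C@:4]12C[C@H](C(F)(F)C(F)(F)F)[C@H:5]([CH:2]=[CH:6]1)[O:8][C:7]2=O>>COC(=O)[C:4]1=[CH:6][CH:2]=[CH:5][C@@H](C(F)(F)C(F)(F)F)C1.O=[C:7]=[O:8]`.

On seeing these structures, the forecaster thought that the barrier would be set mainly by the cost of stretching two sigma bonds before conjugation in the new diene could develop. Before we follow that thought, read the drawing for yourself. The step drawn here, read from left to right, is a retro-Diels-Alder loss of carbon dioxide from the bicyclic adduct of a 2-pyrone and an alkene.

Which atoms are involved? C4 is a quaternary carbon: it carries the ester group and is joined to C7, the lactone carbonyl carbon. C5 is the bridgehead carbon that holds the ring oxygen O8. Between C4 and C5 runs a bridge of C6 and C2, and C6-C2 is drawn as a double bond.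

So what must change? C4-C7 breaks and C5-O8 breaks, and C7 leaves with O8 as carbon dioxide. O8-C7 rises to a double bond. C6-C2 drops to a single bond, while C4-C6 and C2-C5 each rise to a double bond. The ring of the product has six members and holds a diene.

Now, how would those two breaking bonds behave? The forecaster argued that they should come apart out of step. It reasoned that stretching C4-C7 would put developing radical or allylic character on C4, and that the ester group could delocalize it. The forecaster expected C4-C7 to be the more stretched of the two at the transition state. It judged C5-O8 to be polar and harder to break homolytically, so that bond should stretch less. And the transition state as a whole? The forecaster expected it to be central, roughly midway in bond extension. The forecaster guessed a number for the barrier as well, and a length for each bond.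

Now open the calculation. The level is ωB97M-V/def2-TZVP//B3LYP-D3(BJ)/def2-SVP in the gas phase and the energies are given in electronic energy, unless something else is named; a barrier is counted from the reactant at its lowest located minimum. Compare the two ends of the step before anything else: the calculation gives a reaction energy of -6.9 kcal/mol in electronic energy between the separate, relaxed molecules of the two sides at ωB97M-V/def2-TZVP//B3LYP-D3(BJ)/def2-SVP in the gas phase. What lies between them? There is a saddle point with a single imaginary frequency of 555i cm-1. How high does it stand? You get a barrier of 36.5 kcal/mol in electronic energy above the reactant at its lowest located minimum at ωB97M-V/def2-TZVP//B3LYP-D3(BJ)/def2-SVP in the gas phase. The blind forecast of 30.0 kcal/mol for the barrier in electronic energy above the reactant at its lowest located minimum at ωB97M-V/def2-TZVP//B3LYP-D3(BJ)/def2-SVP in the gas phase was 6.5 kcal/mol too low.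

Next, the geometry, and you take the carbon-carbon bond now. The optimised structures have a C4-C7 distance of 1.54 Å at the reactant end of the path and a C4-C7 distance of 1.84 Å at the transition state. The forecast of 2.25 Å for C4-C7 was 0.41 Å too long.

What about the carbon-oxygen bond? Here you find a C5-O8 distance of 1.45 Å at the reactant end of the path and a C5-O8 distance of 2.11 Å at the transition state. The forecast of 2.05 Å for C5-O8 was 0.06 Å too short, which counts as a hit.

Lengths alone leave one question open: how far has each bond come? The bond orders are of Wiberg's kind, in the IAO basis and the charges are IAO charges, at B3LYP-D3(BJ)/def2-SVP. For the two breaking bonds you read C4-C7 with a bond order of 0.54 at the transition state and C5-O8 with a bond order of 0.30. The bonds of the ring carbons show C4-C6 with a bond order of 1.24, C2-C5 with a bond order of 1.41 and C6-C2 with a bond order of 1.47. In the departing fragment you have O8-C7 with a bond order of 1.51.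

And what is the motion at the saddle point? Of the stretching of the two breaking bonds in the imaginary mode, C4-C7 makes up 69%. How many stages does the path have? The path has a single stage.

Now set the breaking bonds against their full change. C4-C7 has covered 41% of the way to its product bond order at the transition state. C5-O8 has covered 67% of the way to its product bond order. Put those two side by side, and at the transition state, C4-C7 is less advanced than C5-O8. The forecast that C4-C7 would be the more stretched of the two does not hold. On average the two breaking bonds stand at 54% of their change in bond order at the transition state.

So where on the path does the saddle point stand? The blind forecast that the transition state would be central holds: the saddle point is central.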